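`C[C:1](=O)[O:9]/[CH:4]=[CH:8]\[CH:5]=[N:2]\c1cccc(Cl)c1>>C[C:1](=O)[N:2](c1cccc(Cl)c1)/[CH:5]=[CH:8]\[CH:4]=[O:9]`

`COc1cccc(/[N:2]=[CH:5]/[CH:8]=[CH:4]\[O:9][C:1](C)=O)c1>>COc1cccc([N:2](/[CH:5]=[CH:8]\[CH:4]=[O:9])[C:1](C)=O)c1`

The two reactions shown share their class: either one, taken from left to right as drawn, is a 1,5-shift of an acyl group from oxygen to nitrogen.

The single change between the two structures is the group on N2: a 3-chlorophenyl group in the 3-chlorophenyl member, a 3-methoxyphenyl group in the 3-methoxyphenyl member. The left-hand side of each reaction is an open chain running N2, C5, C8, C4, O9, with an imine at the N2 end and an acetyl group on O9 at the other end; C1 is the carbonyl carbon of that acetyl group. The right-hand side is an isomer of it: the acetyl group stands on N2, now an amide nitrogen, and the chain ends in an aldehyde at C4 and O9. For both members the drawing reads the same way. The new bond N2-C1 forms, and O9-C1 breaks. C4-O9 rises to a double bond, and C5-C8 rises to a double bond. N2-C5 drops to a single bond, and C8-C4 drops to a single bond. The varied group stands directly on N2, an atom whose bonds change, on both sides of the reaction: one ring carbon binds it to the imine nitrogen on the left-hand side and to the amide nitrogen on the right-hand side. The chlorine atom of the 3-chlorophenyl member and the methoxy group of the 3-methoxyphenyl member stand on the ring meta to that carbon, further off from N2, on both sides.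

Structures are not part of the comparison: reactants and products are the gas-phase ones in both media; either member's reaction energy is a difference between the reactant and the product, each at its lowest located minimum: right-hand side less left-hand side; the four reaction energies are electronic energies, computed at B3LYP-D3(BJ)/def2-SVP; two reaction energies within 1.0 kcal/mol of each other are too close to call; otherwise the more negative one is named as the lower. In the gas phase, -1.5 kcal/mol is computed as the reaction energy of the 3-chlorophenyl member, -2.6 kcal/mol as that of the 3-methoxyphenyl member: the 3-methoxyphenyl member is lower in reaction energy by 1.1 kcal/mol. In a conductor-like polarizable continuum model of acetonitrile the 3-chlorophenyl member shows a reaction energy of -5.6 kcal/mol, the 3-methoxyphenyl member one of -6.6 kcal/mol, 1.0 kcal/mol from each other: no lower member is named. The difference, the 3-methoxyphenyl member's reaction energy less the 3-chlorophenyl member's, is itself a reaction energy: that of a formal exchange, the 3-methoxyphenyl member's reaction run forwards and the 3-chlorophenyl member's run backwards. From the gas phase to the conductor-like model of acetonitrile, -4.1 kcal/mol is the shift of the 3-chlorophenyl member's reaction energy and -4.0 kcal/mol that of the 3-methoxyphenyl member's; the difference reads -1.1 kcal/mol in the gas phase and -1.0 kcal/mol in the conductor-like model of acetonitrile and so changes by 0.1 kcal/mol. The count for this class covers 168 pairs built from 147 reactions: this change of medium shifts a reaction energy by 2.0 kcal/mol and the difference within a pair by 1.1 kcal/mol, median sizes; in eight pairs out of ten the difference changes by at most 2.2 kcal/mol; 107 pairs can be ranked in the gas phase, and in the conductor-like model of acetonitrile the ranking is unchanged in 82, reversed in 2 and lost, as too close, in 23; this pair was itself counted. If the pair is a new one of this class, take the difference as it stands in the gas phase and use that value in the conductor-like model of acetonitrile: eight pairs out of ten stay within 2.2 kcal/mol; of the 107 ranked pairs the ranking survives in 82; for a single reaction energy the median shift is 2.0 kcal/mol, above the difference's 1.1 kcal/mol yet under two times that; the accuracy of the continuum model is not what these counts test. Carried over unchanged, this pair's difference would be off by 0.1 kcal/mol, within the 2.2 kcal/mol allowed; and a ranking is possible in the gas phase (the 3-methoxyphenyl member lower) but not in the conductor-like model of acetonitrile.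

How often such an estimate holds was counted on some computed cases of the class; for further cases it may hold less often.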